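The bonds to be made and broken can be read from `O=[N+]([O-])c1cccc([CH2:6][C:4][Cl:1])c1>>O=[N+]([O-])c1cccc(/[CH:6]=[CH:4]\[Cl:1])c1`: H6-C4 has to form and H6-C6 has to break. The step drawn here, read from left to right, is a 1,2-shift of hydrogen in a singlet carbene.

Start with the reactant. It is a benzene ring with two substituents meta to each other. One is a nitro group, drawn with a positive charge on nitrogen, one oxygen double-bonded and the other oxygen single-bonded with a negative charge. Those two formal charges cancel, and the molecule as a whole is neutral. The other substituent is a two-carbon side chain. C6 is the carbon joined to the ring, a methylene carbon with two hydrogens, and H6 is one of them. C4 is the end of the chain. It is drawn with two bonds, one to C6 and one to Cl1, and it carries no hydrogen. This two-bonded C4 is the carbene centre, and chlorine is its one substituent apart from the chain. The nitro group is attached to the ring carbon two ring bonds away from the one that bears C6. The ring bonds and the nitro group are drawn alike on both sides of the arrow. The atom that changes partner is H6: it leaves C6 and ends up on C4.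

In the product, C6-C4 rises to a double bond. C4 now bears Cl1 and the former H6, C6 bears the ring and its remaining hydrogen, and the double bond is drawn with the ring and Cl1 cis.

Geometries from B3LYP-D3(BJ)/def2-SVP; on them electronic energies in the gas phase, barriers from the reactant at its lowest located minimum. 10.2 kcal/mol at B3LYP/def2-SVP, 10.7 kcal/mol at B3LYP-D3(BJ)/def2-SVP: this step's barrier moves by +0.5 kcal/mol between the two. For that change the class's median is +0.3 kcal/mol over 117 steps computed alike; eight of ten lie between 0.0 kcal/mol and +1.3 kcal/mol; this step lies inside that span. The class's median move, +0.3 kcal/mol, is small: what counts on a next step of this class computed alike is the allowance: the barrier at B3LYP/def2-SVP with the median added came within 1.0 kcal/mol of the barrier at B3LYP-D3(BJ)/def2-SVP in eight of ten or more of these steps. This step's own sum, 10.5 kcal/mol, misses its barrier at B3LYP-D3(BJ)/def2-SVP by 0.2 kcal/mol: within the allowance; taken as it is, the barrier at B3LYP/def2-SVP misses that at B3LYP-D3(BJ)/def2-SVP by 0.5 kcal/mol; this step is one of the 117 steps counted.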